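As drawn in `C#C[C:8](C)([C:3](=C)C)[CH2:7][CH:5]=O>>C#C[C:8](C)=[CH2:7].C=[C:3](C)[CH:5]=O`, the reactant has a carbon, C8, that bears an ethynyl group, a methyl group, an isopropenyl group attached through C3, and a methylene carbon, C7, which in turn carries the aldehyde carbon C5. The steps of one class all share one pattern of changing bonds between the same elements; in this step a carbon-carbon bond forms, two carbon-carbon bonds break and a carbon-carbon single bond becomes a double bond; the members are steps that start from one molecule, taken from two public data sets and computed anew. Membership goes by the changing bonds and by which of them share an atom, not by what else the molecule bears; the largest member has 10 non-hydrogen atoms. The reactant `C#C[C:8](C)([CH2:7][CH:5]=O)[C:3](=C)C` is an open-chain aldehyde, and C8 has four carbon neighbours and no hydrogen. C3 carries a methyl group and a doubly bonded terminal methylene group beside its bond to C8. C5 carries one hydrogen and a doubly bonded oxygen beside its bond to C7, and C7 carries two hydrogens. The reacting atoms lie along an unbranched chain that runs from C3 through C8 and C7 to C5, with C3 and C5 at its two ends. A new bond, C3-C5, forms between these ends. C3-C8 breaks and C5-C7 breaks, which cuts both outer links of the chain, and C8-C7, the middle link, rises to a double bond. At the saddle point, C3, C5, C7 and C8 form a ring of four atoms. One molecule gives two: `C#C[C:8](=[CH2:7])C`, in which C8 now bears a double bond to the methylene end C7 next to its ethynyl and methyl groups, and `C=[C:3](C)[CH:5]=O`, in which C3 now bears the aldehyde carbon C5 in the position that C8 held. One level throughout, B3LYP-D3(BJ)/def2-SVP, geometries and harmonic frequencies included; 298.15 K, an ideal gas at 1 atm; in this class one molecule passes through the saddle point; each barrier is taken from the minimum at the reactant end of the path. Three terms lead from the electronic barrier to the free energy of activation: zero-point energy, thermal enthalpy, and minus the temperature times the entropy, each as a change. -1.2 kcal/mol: that is the correction of this step, whose barrier is 70.5 kcal/mol in electronic energy and 69.3 kcal/mol in free energy. The class is counted over 406 steps: their median correction is -2.1 kcal/mol, and four in five of them fall between -3.5 kcal/mol and -1.0 kcal/mol; the step told here lies inside that range. With 2.1 kcal/mol taken off, the electronic barrier met the barrier in free energy within 1.4 kcal/mol in at least four of five counted steps; the same serves for a further step of the class. The rule's answer for this step is 68.4 kcal/mol, the calculated barrier 69.3 kcal/mol; they part by 0.9 kcal/mol: inside the margin.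

How often such an estimate holds was counted on some computed cases of the class; for further cases it may hold less often.

This step's electronic barrier is better taken from ωB97M-V/def2-TZVP, which on the same geometries gives 78.3 kcal/mol.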